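Let us begin with what the forecaster could see, and what it could not. It had the two drawn structures, the open chain `C/[CH:1]=[C:7](N)\[C:9](C)=[CH:4]\O` and the ring `C[CH:1]1[CH:4](O)[C:9](C)=[C:7]1N`, the list of bonds that change, and the questions. It had no energy, no distance and no bond order from any calculation.

We can read the same drawing ourselves. The four labelled carbons run C1, C7, C9, C4 along the chain. C1 carries a methyl group, C7 the amino group, C9 a methyl group, C4 the hydroxy group. C4-C1 forms, so a ring of four atoms closes. C7-C1 drops to a single bond. C9-C4 drops to a single bond. C7-C9 rises to a double bond. Nothing breaks.

Now the forecaster's reasoning. The forecaster pictured a thermal four-electron electrocyclic closure in which the two end carbons would have to twist in the same sense to let their orbitals overlap. It reasoned that such a closure should be costly, since conjugation would be given up while a small ring is built. The forecaster thought the amino and hydroxy groups would push electron density into the chain, and that this would make the twisting of the ends cheaper. It expected the methyl groups to add only a mild further help. The forecaster concluded that the barrier should come out somewhat under that of the unsubstituted parent. For the new bond it expected a distance typical of a four-centre closure, somewhere between the separation of the ends in the folded chain and the final single bond. The forecaster judged that this distance would lie near the midpoint of the geometric change, and that the transition state should therefore be central.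

So we turn to the calculation, geometry first. At the saddle point the reacting atoms form the ring of four that the drawing asks for, and the calculation gives a single imaginary frequency of 428i cm-1. As for the course of the path, the path has a single stage. The calculation gives C4-C1 at 2.20 Å at the transition state, and then C4-C1 at 1.59 Å at the product end of the path.

How far along are the bonds? A word on terms: by bond order is meant the Wiberg bond order in the IAO basis, by charge the IAO charge, at B3LYP-D3(BJ)/def2-SVP. The calculation gives a bond order of 0.48 for C4-C1 at the transition state, and C4-C1 stands at 49% of its change in bond order. Around the rest of the ring it gives a bond order of 1.27 for C7-C1, a bond order of 1.42 for C7-C9 and a bond order of 1.29 for C9-C4. For the two ends we can also ask about charge. On C1 the calculation gives a charge of -0.22 e on C1 at the reactant end of the path and a charge of -0.21 e on C1 at the transition state. On C4 it gives a charge of 0.07 e on C4 at the reactant end of the path and a charge of 0.10 e on C4 at the transition state.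

Now we need energies, and a convention for them: what follows is electronic energy at ωB97M-V/def2-TZVP on geometries from B3LYP-D3(BJ)/def2-SVP in the gas phase wherever nothing else is named, with each barrier counted from the minimum at the reactant end of the path. According to the calculation, the same saddle point gives a barrier in electronic energy above the minimum at the reactant end of the path in the gas phase of 33.7 kcal/mol at B3LYP-D3(BJ)/def2-SVP, 36.7 kcal/mol at M06-2X/def2-TZVP and 35.4 kcal/mol at ωB97M-V/def2-TZVP. For the whole step it gives a reaction energy of 2.5 kcal/mol in electronic energy between the minima at the two ends of the path at ωB97M-V/def2-TZVP//B3LYP-D3(BJ)/def2-SVP in the gas phase.

That leaves the three guesses, one at a time. On the distance: the blind forecast of 2.15 Å for C4-C1 at the transition state came out 0.05 Å too short, which counts as a hit. On the place of the saddle point along the path: the blind forecast that the transition state would be central holds: the transition state is central. On the height of the climb: the blind forecast of 36.0 kcal/mol for the barrier in electronic energy above the minimum at the reactant end of the path at ωB97M-V/def2-TZVP//B3LYP-D3(BJ)/def2-SVP in the gas phase came out 0.6 kcal/mol too high, which counts as a hit.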